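The cyclopropyl member: `C[S@@:9](=[O:1])[S:6][CH:8](C1CC1)C1CC1>>C[S:9][OH:1].C1CC1[C:8](C1CC1)=[S:6]`. The acetoxymethyl member: `CC(=O)OC[CH:8](COC(C)=O)[S:6][S@@:9](C)=[O:1]>>CC(=O)OC[C:8](COC(C)=O)=[S:6].C[S:9][OH:1]`. As drawn, from left to right, either reaction is a syn elimination of a thiosulfinate over five centres, giving a thiocarbonyl compound and a sulfenic acid.

The single change between the two structures lies at C8: the cyclopropyl member carries two cyclopropyl rings there, each a ring of three carbons, and the acetoxymethyl member carries two acetoxymethyl groups, each a methylene carbon bonded to C8 and to the oxygen of an acetate ester. The rest of the two reactants is drawn alike. C8 also holds H8 and S6. S6 is bonded to S9, and S9 carries a methyl group and a double bond to O1. Each reactant is a thiosulfinate with a secondary carbon on S6.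

In both reactions H8 passes from C8 to O1: H8-O1 forms, H8-C8 breaks and S6-S9 breaks. C8-S6 rises to a double bond, and S9-O1 drops to a single bond. The atoms C8, S6, S9, O1 and H8 form a ring of five atoms at the transition state. The changed groups stand directly on C8, a reacting atom, and their own bonds are drawn alike in reactant and product.

The sulfenic acid is the same in both reactions: a methyl group on S9, S9 bonded to O1, and O1 bonded to the former H8. The thiocarbonyl compound keeps the varied pair on C8, now double-bonded to S6: two cyclopropyl rings in the cyclopropyl member, two acetoxymethyl groups in the acetoxymethyl member.

Electronic energy and the level B3LYP-D3(BJ)/def2-SVP apply to every barrier here; either member's barrier starts from the reactant at its lowest located minimum; two barriers that lie 1.0 kcal/mol or less apart count as too close to call; the geometries come from the gas phase for both media. For the cyclopropyl member the barrier in the gas phase is 13.3 kcal/mol, for the acetoxymethyl member it is 15.0 kcal/mol; the cyclopropyl member's is the lower by 1.7 kcal/mol. In a conductor-like polarizable continuum model of toluene one finds a barrier of 14.6 kcal/mol for the cyclopropyl member and of 15.3 kcal/mol for the acetoxymethyl member; with 0.7 kcal/mol between the two, the barriers are too close to call. Set against the gas phase, the conductor-like model of toluene moves the cyclopropyl member's barrier by +1.3 kcal/mol and the acetoxymethyl member's by +0.3 kcal/mol; the gap between the two, counted as the acetoxymethyl member's barrier less the cyclopropyl member's, changes from +1.7 kcal/mol to +0.7 kcal/mol, by 1.0 kcal/mol. With 64 pairs of 51 reactions of this class counted, the median size of a barrier's move is 0.5 kcal/mol, that of a gap's move 0.2 kcal/mol; 0.4 kcal/mol or less is the move of eight gaps in ten; among the 32 pairs with a called gap in the gas phase the order is the same in the conductor-like model of toluene for 28, the other way round for none and too close to call for 4; this pair is among those counted. For a further pair of this class, take the gap in the gas phase as the estimate of the gap in the conductor-like model of toluene, usually to within 0.4 kcal/mol; the barriers themselves move at least twice as far: 0.5 kcal/mol in the median against 0.2 kcal/mol; these numbers are on the change of medium alone, not on how true the continuum model is. Here the gap moves by 1.0 kcal/mol, which is beyond the allowance of 0.4 kcal/mol; the cyclopropyl member has the lower barrier in the gas phase; in the conductor-like model of toluene the two are too close to call.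

How often such an estimate holds was counted on some computed cases of the class; for further cases it may hold less often.

A basis as small as def2-SVP describes oxidised sulfur poorly. With the geometries unchanged, a better level, ωB97M-V/def2-TZVP, gives gas-phase barriers of 27.3 kcal/mol for the cyclopropyl member and 25.0 kcal/mol for the acetoxymethyl member. By those values the acetoxymethyl member has the lower barrier, the reverse of the order found above. In toluene, by the same solvent shifts as above, they become 28.6 kcal/mol for the cyclopropyl member and 25.3 kcal/mol for the acetoxymethyl member, so there the acetoxymethyl member has the lower barrier.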